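What can be read off the drawings before any number is asked for? Both reactants are ethyl ketones: `N#C[C:4](=O)[CH2:9][CH3:5]` and `[H]/N=C(/N)[C:4](=O)[CH2:9][CH3:5]`. C4 is the carbonyl carbon, C9 the methylene next to it, C5 the terminal carbon that bears H5. In the products, `[CH2:5]=[CH2:9]` stands beside an aldehyde, `N#C[CH:4]=O` or `[H]/N=C(/N)[CH:4]=O`. Between the two pictures C4-H5 forms, while C5-H5 breaks and C9-C4 breaks. At the saddle point the reacting atoms form a ring of four atoms. The one change sits directly on C4, an atom that takes part in a forming bond and in a breaking bond: a cyano group in one member, a carbamimidoyl group in the other.

What would one guess from that alone? The forecaster reasoned that the cyano group would draw density away from C4. It expected H5 to arrive with hydride-like character, so that a poorer C4 should accept it more readily and should let C9 go more readily. The forecaster mistakenly thought the nitrogen lone pairs of the carbamimidoyl group would feed density toward the carbonyl and would stabilise that reactant (the group is attached through carbon, so its amino lone pair feeds its own C=N bond, not the carbonyl). It therefore expected the cyano member to have the lower barrier, by a clear margin.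

Before any energy, what is being counted? Here the level is B3LYP-D3/TZVP in the gas phase and the energies are given in electronic energy, unless something else is named; a barrier is counted from the reactant as the data set optimised it on its own. The energies are the RGD1 data set's own, at B3LYP-D3/TZVP; the set assigned each saddle point to its reaction with a trained classifier and reports no path followed from any of them at a DFT level; bond orders and charges are ours, at B3LYP-D3(BJ)/def2-SVP on the data set's geometries. On which member comes out below the other, the blind forecast that the cyano member would have the lower barrier does not hold: the barrier in electronic energy at B3LYP-D3/TZVP in the gas phase (above the reactant as the data set optimised it on its own) for the carbamimidoyl member, 80.9 kcal/mol, is lower than that for the cyano member, 84.9 kcal/mol. As for the size of the gap, the blind forecast of 3.0 kcal/mol for the gap by which the cyano member would lie below the other, both barriers taken in electronic energy at B3LYP-D3/TZVP in the gas phase (above the reactant as the data set optimised it on its own), came out 7.0 kcal/mol too large. Stated from one member to the other, the barrier in electronic energy at B3LYP-D3/TZVP in the gas phase (above the reactant as the data set optimised it on its own) of the carbamimidoyl member lies 4.0 kcal/mol below that of the cyano member.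

How does each saddle point look, bond by bond? A measure has to be fixed: the bond orders are of Wiberg's kind, in the IAO basis, at B3LYP-D3(BJ)/def2-SVP on the data set's geometries. The varied group stands on C4. The bond to ask about is C9-C4, and the calculation finds that the share of its change in bond order that C9-C4 has made at the transition state of the cyano member, 42%, is larger than that at the transition state of the carbamimidoyl member, 33%. How does that bond stand beside the two bonds to H5 within each member? In the cyano case, at the transition state of the cyano member, C4-H5 is further along than C9-C4, and at the transition state of the cyano member, C9-C4 is less advanced than C5-H5. For the other group, C4-H5 is further along than C9-C4 at the transition state of the carbamimidoyl member, and at the transition state of the carbamimidoyl member, C5-H5 is further along than C9-C4. What is left unchanged by the swap? In the computed bond orders, the two members are about the same in the mean share of their change in bond order that the three forming and breaking bonds have made, the share of its change in bond order that C4-H5 has made and the share of its change in bond order that C5-H5 has made, all at the transition state. On the position of the saddle point, the transition state is central in both members. How evenly do the bonds change? On that count the synchronicity at the transition state of the carbamimidoyl member, 0.78, is smaller than that at the transition state of the cyano member, 0.85. What remains is the energy of the product side, where the reaction energy in electronic energy at B3LYP-D3/TZVP in the gas phase (between the molecules of the two sides, each as the data set optimised it on its own) for the carbamimidoyl member, 29.8 kcal/mol, is lower than that for the cyano member, 33.9 kcal/mol.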